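The bonds to be made and broken are named by the atom labels of the drawn reaction `N#CC[N:5]=[N+:3]=[N-:2].c1coc(C[C:8]#[CH:4])n1>>N#CC[n:5]1[n:3][n:2][cH:4][c:8]1Cc1ncco1`. As drawn, from left to right, this step is a 1,3-dipolar cycloaddition of an azide to an alkyne. The left side holds two molecules. The first is an azide: its chain of three nitrogens runs N5, N3, N2, with a formal positive charge on N3 and a formal negative charge on N2, and N5 carries a methylene group that bears a cyano group. The second is a terminal alkyne with the triple bond C8-C4: C4 carries one hydrogen, and C8 carries a methylene group joined to an oxazole ring at the carbon between the ring oxygen and the ring nitrogen. The right side holds one molecule, a triazole, whose five-membered ring consists of N5, N3, N2, C4 and C8. The new bond N5-C8 joins the two atoms that carry methylene groups. The new bond N2-C4 joins the unsubstituted end of the azide to the alkyne carbon bearing hydrogen. C8-C4, drawn triple in the alkyne, is a ring bond of the product, and N5-N3 and N3-N2, drawn double in the azide, are ring bonds there as well. The drawing of the product carries no formal charges. The geometries come from B3LYP-D3(BJ)/def2-SVP and stay the same at both levels; all energies are electronic energies in the gas phase; by reaction energy is meant the difference between the separate, relaxed molecules of the two sides. This step's reaction energy is -74.0 kcal/mol at M06-2X/def2-TZVP and -77.6 kcal/mol at ωB97M-V/def2-TZVP: a shift of -3.6 kcal/mol. In this class, with 427 steps counted, the median shift is -3.5 kcal/mol and eight of ten fall between -4.5 kcal/mol and -3.1 kcal/mol; this step, one of those counted, lies inside that span. For a further step of this class, the class's rule gives that step's reaction energy at ωB97M-V/def2-TZVP as the one at M06-2X/def2-TZVP less 3.5 kcal/mol, with a margin of 1.0 kcal/mol, as far as that span reaches from the median; the margin is on the shift between the two levels alone, not on how accurate either level is. Worked on this step, -74.0 kcal/mol less 3.5 kcal/mol makes -77.5 kcal/mol, where ωB97M-V/def2-TZVP gives -77.6 kcal/mol; the difference, 0.1 kcal/mol, is inside the margin.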